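Let us start where the forecaster started, with nothing but the two drawings, `OC[C@@:6]1([CH3:5])O[CH2:4]1` on the left of the board and `OC[C:6](O[CH3:4])=[CH2:5]` on the right. On seeing them, the forecaster thought of a hydrogen shift through four centres, with the hydrogen carried across a ring bond that is opening. We can read the bookkeeping off the drawings ourselves. The three-membered ring holds C6, C4 and the oxygen. C6 also bears the methyl carbon C5 and the hydroxymethyl group. In the product C4 sits on the oxygen as a methyl group, so C6-C4 breaks. H5 leaves the methyl carbon, so C5-H5 breaks, and C4-H5 forms. C5-C6 rises to a double bond. The reacting atoms C4, C6, C5 and H5 close a ring of four.

Now the reasoning toward the numbers. The forecaster argued that such a shift should be costly, because the hydrogen would have to bridge two carbons that are moving apart. It reasoned that orbital overlap in a ring of four would be poor. Against that, the forecaster expected the opening of the small ring to give energy back as the ring bond stretches. It thought that the ring oxygen would steady the positive character building on C4. From these two reliefs the forecaster expected a barrier below what an unassisted shift of this kind would cost.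

On geometry, the forecaster reasoned that the ring bond should be stretched a long way at the transition state, because C4 could take up a hydrogen only once that bond had largely gone. The new bond to hydrogen was expected to stand roughly midway. Weighing an advanced ring opening against a partly made bond to hydrogen, the forecaster judged that the transition state would be central.

We turn to what the calculation gives, geometry to begin with. The saddle point shows 1.66 Å for C4-H5 and 1.49 Å for C5-H5 and 1.87 Å for C6-C4 at the transition state. For reference, the ring bond starts as C6-C4 at 1.47 Å at the reactant end of the path, and the hydrogen ends in C4-H5 at 1.11 Å at the product end of the path. The saddle point carries a single imaginary frequency of 1922i cm-1. In that mode, C4-H5 makes up 53% of the stretching of the three forming and breaking bonds in the imaginary mode, and C5-H5 makes up 47% of the stretching of the three forming and breaking bonds in the imaginary mode. For the ring bond, C6-C4 makes up 1% of the stretching of the three forming and breaking bonds in the imaginary mode.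

How far has each bond come? A word on terms: by bond order is meant the Wiberg bond order in the IAO basis, by charge the IAO charge, at B3LYP-D3(BJ)/def2-SVP. For the bond being made, C4-H5 stands at 19% of its change in bond order at the transition state. For the bond that gives up the hydrogen, C5-H5 stands at 72% of its change in bond order, and for the ring bond, C6-C4 stands at 71% of its change in bond order. As for the sequence, along the path C6-C4 changes before C4-H5, and the path runs in one stage. Over the whole set, on average the three forming and breaking bonds stand at 54% of their change in bond order at the transition state. The hydrogen in flight has a charge of 0.29 e on H5, and its receiving carbon has a charge of -0.32 e on C4. By this measure, the forecaster's guess of positive character on C4 does not hold.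

Now the reasoning needs an energy, and a convention for it: the level is ωB97M-V/def2-TZVP//B3LYP-D3(BJ)/def2-SVP in the gas phase and the energies are given in electronic energy, unless something else is named; a barrier is counted from the minimum at the reactant end of the path. The climb comes out as a 102.5 kcal/mol barrier in electronic energy above the minimum at the reactant end of the path at ωB97M-V/def2-TZVP//B3LYP-D3(BJ)/def2-SVP in the gas phase. Across the functionals, the same saddle point gives a barrier in electronic energy above the minimum at the reactant end of the path in the gas phase of 100.0 kcal/mol at B3LYP-D3(BJ)/def2-SVP, 102.4 kcal/mol at M06-2X/def2-TZVP and 102.5 kcal/mol at ωB97M-V/def2-TZVP. From end to end the calculation gives a reaction energy of 4.0 kcal/mol in electronic energy between the minima at the two ends of the path at ωB97M-V/def2-TZVP//B3LYP-D3(BJ)/def2-SVP in the gas phase.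

That leaves the items of the forecast, one at a time. On the new bond to hydrogen: the blind forecast of 1.45 Å for C4-H5 at the transition state came out 0.21 Å too short. On the ring bond: the forecast of 2.20 Å for C6-C4 came out 0.33 Å too long. On the place of the saddle point along the path: the blind forecast that the transition state would be central holds: the transition state is central. On the height of the climb: the blind forecast of 62.0 kcal/mol for the barrier in electronic energy above the minimum at the reactant end of the path at ωB97M-V/def2-TZVP//B3LYP-D3(BJ)/def2-SVP in the gas phase came out 40.5 kcal/mol too low.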